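`N#C[C:5]#[N+:8][O-:3].O=C1C=CC(=O)[CH:1]=[C:7]1Br`

Bonds to make: C5-C7 forms and O3-C1 forms, two new bonds, and no bond breaks as drawn. Two drawn orders go down as well: C5-N8 goes from triple to double, and C7-C1 drops to a single bond.

The first molecule is `N#C[C:5]#[N+:8][O-:3]`. It is a short open chain: a cyano group sits on C5, C5 is triple-bonded to N8, and N8 is bonded to O3. N8 carries a formal plus charge and O3 a formal minus charge. The cyano group is the only substituent on C5.

The second molecule is `O=C1C=CC(=O)[CH:1]=[C:7]1Br`, a bromo-substituted para-benzoquinone. Its six-membered ring holds two carbonyl groups opposite each other and two carbon-carbon double bonds. The one that reacts joins C7 and C1. C7 carries the bromine and C1 carries a hydrogen, and each of the two has a ring carbonyl carbon as a neighbour. The other ring double bond has a hydrogen on each of its carbons and stands unchanged in the product.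

The product is `N#C[C:5]1=[N:8][O:3][C@H:1]2C(=O)C=CC(=O)[C@@:7]12Br`. Its new ring has five atoms, in the sequence C5, N8, O3, C1, C7, and it is fused to the six-membered ring along the bond between C1 and C7. The cyano group stays on C5, now a ring carbon. The bromine stays on C7, a fusion carbon with no hydrogen. C1, the other fusion carbon, keeps its hydrogen. Both carbonyl groups survive, one next to each fusion carbon. N8 and O3 carry no formal charge in the product, and C1 and C7 are drawn as stereocentres.

For this reaction's class there is a card, counted over 54 reactions that we computed ourselves; as drawn, each is a 1,3-dipolar cycloaddition of a nitrile oxide to an alkene, and each has a path that joins its two ends; all of them pair a nitrile oxide with a doubly activated cyclic alkene; of this reaction the same holds, and the card was counted without it. Energies are electronic energies at ωB97M-V/def2-TZVP//B3LYP-D3(BJ)/def2-SVP in the gas phase; a barrier counts from the separated molecules. The card's barriers have a median of 7.4 kcal/mol, which is the card's estimate for this reaction; eight of ten lie between 5.1 kcal/mol and 12.6 kcal/mol. How far such an estimate carries, the members show: left out in turn and given the median of the others, they are missed by 2.3 kcal/mol on the mean; for 56% of them the estimate lies within two kcal/mol. This reaction's calculated barrier is 15.5 kcal/mol. Against the card's middle eight tenths this barrier lies over the span's upper end. The estimate missed by 8.1 kcal/mol, too low; that is larger than the card's mean error of 2.3 kcal/mol. At the saddle point, C5-C7 measures 2.11 Å to 2.24 Å in eight of ten of the card's reactions; the estimate, their median, is 2.16 Å, the calculated length 2.16 Å, 0.00 Å apart; O3-C1 measures 2.20 Å to 2.38 Å in eight of ten of the card's reactions; the estimate, their median, is 2.29 Å, the calculated length 2.23 Å, 0.06 Å apart. O3-C1 is the longer of the two forming bonds in the card's estimate and in the calculation alike. The saddle point is early, judged by how far the bond changes have come.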